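How high is the barrier of the step `O(CCCc1ccccc1)c1cccc(c1)[C@](CC)([OH:4])c1sccn1.CN(c1cc[n+:6]([C:8](=O)C)cc1)C.[O-:9]C(C)=O>>c1ccc(cc1[C@@]([O:4][C:8](C)=O)(CC)c1nccs1)OCCCc1ccccc1.C([OH:9])(=O)C.c1cc(N(C)C)cc[n:6]1`, and where does H4 stand between O4 and O9 at the transition state?

The forecaster thought that the reactants would lie as a tight ion pair, and that their electrostatic attraction would make the reactant minimum deep. It reasoned that the dimethylamino group would stabilise the acetyl dimethylaminopyridinium and make it less electrophilic. The pyridine should remain a good leaving group, and charge neutralisation should supply a strong driving force. The forecaster expected the approach of O4 to C8 to be hampered by the ethyl, aryl and thiazolyl groups on the fully substituted carbon next to O4. It thought that the thiazole would also lower the nucleophilicity of O4 somewhat and make its proton a little more acidic. The forecaster concluded that the barrier should exceed that of a primary alcohol and should stay short of prohibitive.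

The forecaster reasoned that a neutral tertiary alcohol would be a poor nucleophile until acetate had drawn much of its proton away. H4 should therefore be in flight at the saddle point. The forecaster argued that O4 would become more acidic as it began to bond to C8. It expected the charge-neutralising proton transfer to be ahead of the heavy-atom bond changes. The forecaster pictured a nearly shared proton lying slightly nearer to O9, with H4-O9 and O4-H4 both clearly stretched beyond a normal hydroxyl bond.

As drawn, C8 is bonded to N6 in the acetyl dimethylaminopyridinium, and H4 is bonded to O4 in the substrate. In the products O4 is bonded to C8 and the former H4 to O9. N6 bears the positive charge of the cation, O9 bears the negative charge of the acetate, and all three products are drawn neutral.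

The drawing shows an acyl transfer from an acyl pyridinium ion to an alcohol, with a carboxylate taking the proton.

A neural network potential named OrbMol v2 supplied both geometries and energies. The potential approximates ωB97M-V/def2-TZVPD. A small network taught on like steps at the potential's target DFT level adjusted the electronic energies and left the geometries unchanged.

Counting starts at the starting minimum, in gas-phase electronic energy; at the start of the path the molecules form a single complex.

For the height of this step, the calculation arrives at an activation barrier of 17.4 kcal/mol. Just one starting conformer and arrangement of the partners was followed.

The blind forecast of 14.0 kcal/mol for the barrier ended up 3.4 kcal/mol too low.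

For the step as a whole there is a -8.6 kcal/mol reaction energy between the minima at either end, the products lying together as one complex.

Now the geometry around the acetyl carbon. The saddle point shows an O4-C8 length of 1.89 Å at the saddle and C8-N6 at 1.54 Å at the saddle. For comparison, the optimised structures have O4-C8 measuring 1.34 Å at the product end of the path and C8-N6 at 1.45 Å at the path's start.

Bond orders are Wiberg's, computed with GFN2-xTB.

Around C8 the calculation yields O4-C8 with a bond order of 0.39 in the transition structure and C8-N6 with a bond order of 0.80. Around H4 it has O4-H4 with a bond order of 0.14 and H4-O9 with a bond order of 0.69.

That leaves the lengths around the proton. On the side of O4, the computed structures have O4-H4 at 1.00 Å at the path's reactant end and O4-H4 at 1.53 Å in the transition state.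

The guess of 1.28 Å for O4-H4 ended up 0.25 Å too short.

On the side of O9, the saddle point has H4-O9 measuring 1.04 Å at the transition state, set beside H4-O9 at 0.99 Å at the end of the path.

The blind forecast of 1.15 Å for H4-O9 in the transition structure was 0.11 Å too long. Zero-point energy is not part of the electronic energies, while a hydrogen moves in this step. The drawing leaves out a hydrogen bond from the former H4 to a carbonyl oxygen, present at the end. At the end of this path the pyridine has left the carbon; a shallow tetrahedral adduct on the way is not ruled out at the reference level.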